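I read the drawing first: `C[C@@H:4](c1ccc([N+](=O)[O-])cc1)[CH2:3][O:2][CH:6]=[O:7]>>C[C:4](c1ccc([N+](=O)[O-])cc1)=[CH2:3].[O:2]=[CH:6][OH:7]`. C4 carries H4, a methyl group and a 4-nitrophenyl ring. Next to it stands C3, a methylene end bound to O2 of the formate group, and O7 is the carbonyl oxygen on C6. The other member is `CC(C)[C@@H:4](C)[CH2:3][O:2][CH:6]=[O:7]`. Its C4 carries H4, a methyl group and an isopropyl group. So the one change sits directly on C4, an atom that gives up its bond to H4.

Now I commit to what the drawing demands. H4-O7 forms. H4-C4 breaks and C3-O2 breaks. C4-C3 rises to a double bond, O2-C6 rises to a double bond, and C6-O7 drops to a single bond. The reacting atoms make a ring of six atoms at the transition state.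

What would one expect from the group on C4? The forecaster reasoned that the group would act through a negative charge growing on C4 and through the new double bond. It expected the 4-nitrophenyl ring to conjugate with that double bond. It reasoned that the nitro group should pull density off C4 and should make H4 easier to remove. The isopropyl group would push density toward C4 and would offer no conjugation. The forecaster expected the 4-nitrophenyl member to have the lower barrier and guessed a figure for the gap.

I need energies now. Unless the sentence names something else, read every energy as electronic energy at ωB97M-V/def2-TZVP on geometries from B3LYP-D3(BJ)/def2-SVP in the gas phase and every barrier as measured from the reactant at its lowest located minimum. On the order of the two barriers, the blind forecast that the 4-nitrophenyl member would have the lower barrier holds: the barrier in electronic energy above the reactant at its lowest located minimum at ωB97M-V/def2-TZVP//B3LYP-D3(BJ)/def2-SVP in the gas phase for the isopropyl member, 53.3 kcal/mol, is higher than that for the 4-nitrophenyl member, 51.0 kcal/mol. The blind forecast of 4.0 kcal/mol for the gap by which the 4-nitrophenyl member would lie below the other, both barriers taken in electronic energy above the reactant at its lowest located minimum at ωB97M-V/def2-TZVP//B3LYP-D3(BJ)/def2-SVP in the gas phase, came out 1.7 kcal/mol too large, which counts as a hit. From one member to the other, the barrier in electronic energy above the reactant at its lowest located minimum at ωB97M-V/def2-TZVP//B3LYP-D3(BJ)/def2-SVP in the gas phase of the isopropyl member lies 2.3 kcal/mol above that of the 4-nitrophenyl member. Same pair, second look: the barrier in electronic energy above the reactant at its lowest located minimum at B3LYP-D3(BJ)/def2-SVP in the gas phase for the 4-nitrophenyl member, 45.9 kcal/mol, is lower than that for the isopropyl member, 49.1 kcal/mol.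

I go inside each transition state. By bond order is meant the Wiberg bond order in the IAO basis, by charge the IAO charge, at B3LYP-D3(BJ)/def2-SVP. Where does the saddle point sit on the path? The transition state is central in both members. How far have H4-O7 and C3-O2 come in the 4-nitrophenyl member? H4-O7 and C3-O2 are about equally far along at the transition state of the 4-nitrophenyl member. What of the two members side by side? The two members are about the same in the mean share of their change in bond order that the three forming and breaking bonds have made, the charge on H4 and the charge on C3, all at the transition state. How evenly do the bonds change? The synchronicity at the transition state of the 4-nitrophenyl member, 0.96, is larger than that at the transition state of the isopropyl member, 0.90. Where does the step end? The reaction energy in electronic energy between the separate, relaxed molecules of the two sides at ωB97M-V/def2-TZVP//B3LYP-D3(BJ)/def2-SVP in the gas phase for the 4-nitrophenyl member, 14.8 kcal/mol, and that for the isopropyl member, 15.1 kcal/mol, are about the same.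

Charges are my last stop, beginning on C4, where the group sits. The charge on C4 at the transition state of the isopropyl member, -0.15 e, is more positive than that at the transition state of the 4-nitrophenyl member, -0.18 e. I move to O2, the oxygen parting from C3. The charge on O2 at the transition state of the isopropyl member, -0.46 e, is more negative than that at the transition state of the 4-nitrophenyl member, -0.41 e. I finish on O7, the oxygen taking H4. The charge on O7 at the transition state of the 4-nitrophenyl member, -0.43 e, is more positive than that at the transition state of the isopropyl member, -0.48 e. Does the charge on O7 go along with the barrier?

In this pair the lower barrier in electronic energy above the reactant at its lowest located minimum at ωB97M-V/def2-TZVP//B3LYP-D3(BJ)/def2-SVP in the gas phase goes with the less negative charge on O7 at the transition state.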